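As drawn in `[CH2:2]=[N+:4]=[N-:8].c1csc([C:3]#[CH:9])c1>>c1csc([C:3]2=[CH:9][N:8]=[N:4][CH2:2]2)c1`, C2 carries two hydrogens, C9 carries one, and C3 bears a thiophene ring through the ring carbon next to sulfur, while N4 and N8 carry no substituent.

As drawn, from left to right, this step is a 1,3-dipolar cycloaddition of a diazo compound to an alkyne.

The diazo compound is diazomethane, `[CH2:2]=[N+:4]=[N-:8]`, a chain of C2, N4 and N8 with a formal positive charge on the central nitrogen N4 and a formal negative charge on the terminal nitrogen N8. Its partner is ethynylthiophene, `c1csc([C:3]#[CH:9])c1`, a terminal alkyne. The product, `c1csc([C:3]2=[CH:9][N:8]=[N:4][CH2:2]2)c1`, is a neutral five-membered ring of C2, C3, C9, N8 and N4, with the thiophene ring on C3. Two bonds are new on the product side: C2-C3 forms between the methylene carbon and the substituted alkyne carbon, and N8-C9 forms between the terminal nitrogen and the terminal alkyne carbon. C2-N4 drops to a single bond, and C3-C9, a triple bond in the alkyne, is a double bond in the ring. No connection between two atoms is gone outright.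

The geometries come from B3LYP-D3(BJ)/def2-SVP and stay the same at both levels; reaction energies are differences between the separate, relaxed molecules of the two sides; the energies are electronic, in the gas phase.

This step's reaction energy is -56.1 kcal/mol at B3LYP-D3(BJ)/def2-SVP and -57.4 kcal/mol at ωB97M-V/def2-TZVP: the reaction energy shifts by -1.3 kcal/mol.

Among the 479 steps counted for this class, shifts run from -4.2 kcal/mol to -0.6 kcal/mol in eight cases of ten, with a median of -2.4 kcal/mol; this step, one of those counted, lies inside that span.

With a further step of this class in hand, the class's rule gives its reaction energy at ωB97M-V/def2-TZVP as the one at B3LYP-D3(BJ)/def2-SVP less 2.4 kcal/mol, give or take 1.8 kcal/mol (how far the span above reaches from its median); the margin is on the shift between the two levels alone, not on how accurate either level is.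

For this step the rule yields -56.1 kcal/mol less 2.4 kcal/mol, that is -58.5 kcal/mol, against -57.4 kcal/mol at ωB97M-V/def2-TZVP, 1.1 kcal/mol away, inside the margin.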